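`[Pd+:5]<-1(<-[P:1](CCC[P:3]1(c1ccccc1)c1ccccc1)(c1ccccc1)c1ccccc1)[CH2:4][CH2:6]c1ccccc1-c1c(c(nc2sc(c(N)c12)C#N)N)C#N`

Both sides of this step keep the same frame. P1 and P3 stay on Pd5, tied together by their carbon chain, and each carries its phenyl groups. C6 keeps its aryl ring, and that ring carries, at its neighbouring carbon, a pyridine ring fused to a thiophene ring, each with an amino and a cyano group. C4 stays bonded to C6 and held by Pd5.

I write the step out. `[Pd+:5]<-1(<-[P:1](CCC[P:3]1(c1ccccc1)c1ccccc1)(c1ccccc1)c1ccccc1)[CH2:4][CH2:6]c1ccccc1-c1c(c(nc2sc(c(N)c12)C#N)N)C#N>>[PdH+:5]<-1<-2(<-[CH2:4]=[CH:6]1c1ccccc1-c1c3c(nc(c1C#N)N)sc(c3N)C#N)<-[P:1](CCC[P:3]2(c1ccccc1)c1ccccc1)(c1ccccc1)c1ccccc1` The step is a beta-hydride elimination at cationic palladium. Now I read the metal. The ligands of Pd5 at the start include bis(diphenylphosphino)propane. The origin of energies and geometries is a neural network potential, OrbMol v2. The alkyl chain fills another site through C4. I turn to the hydrogen. At the start H6 and C6 are held by Pd5 in an agostic contact, which the drawing leaves out. By the drawing, Pd5-H6 forms, and C6-H6 breaks; C6 joins Pd5 as part of the bound alkene. Just this one step of the cycle was calculated. The whole holds a single positive charge, and no counterion was included.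

The forecaster saw the kind of step, the drawing and a short note on the start, and no number. It took the start for a strongly bound side-on complex, with H6 already on Pd5 and C6-H6 stretched by the electron-poor cationic metal, and it pictured a short slide of H6 from C6 to Pd5 within a square-planar framework. It reasoned that the chelating diphosphine held both phosphorus atoms in place, that no ligand needed to leave, and that the barrier should be small. It judged that H6 moving opposite P1 put a hydride across from a strongly donating phosphine, an unfavourable pairing that cost some energy. It thought the aryl group made the breaking bond benzylic and weaker and gave the emerging alkene some conjugation, limited by ortho crowding that twisted the ring, and that both barrier and endothermicity should fall slightly. It settled on a small barrier and an end slightly above the start, with a late saddle point where Pd5-H6 was almost a full bond and C6-H6 was well stretched but still within reach of the metal-bound carbon.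

Now I follow the atoms through the calculation. H6 comes first. C6-H6 is 1.14 Å at the start and 1.73 Å at the saddle. Pd5-H6 is 1.60 Å in the transition state and 1.56 Å at the end. The carbons come next. At the start Pd5-C6 is 2.45 Å, at the transition state 2.27 Å. Pd5-C4 runs from 2.02 Å at the start to 2.14 Å at the saddle point and to 2.32 Å at the end. At the start C4-C6 is 1.51 Å, at the transition state 1.40 Å, at the end 1.36 Å. The phosphorus atoms come last. At the transition state Pd5-P3 is 2.32 Å; it is 2.39 Å at the start and 2.26 Å at the end. Pd5-P1 moves from 2.24 Å through 2.34 Å at the saddle to 2.37 Å. At the start C4 stands across Pd5 from P3, at the end the former H6 from P1, and no rearranged form was examined.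

I hold the forecast against the hydrogen. For C6-H6 at the saddle the forecast came to 1.52 Å, 0.21 Å too short. The guess for Pd5-H6 at the saddle point, 1.62 Å, proved 0.02 Å too long.

Now I turn to energy. OrbMol v2 was fitted to ωB97M-V/def2-TZVPD, and a small network trained at this level on similar steps corrected the electronic energies. Zero-point energy is not part of the electronic energies, and a hydrogen moves in this step. Values are gas-phase electronic energy, counted from the first minimum. I find a barrier that comes to 11.2 kcal/mol. A single initial conformer underlies the barrier. The second minimum sits 4.0 kcal/mol above the first. On the barrier the forecaster gave 4.5 kcal/mol, which is 6.7 kcal/mol too low. The guess for end minus start, 2.5 kcal/mol, was 1.5 kcal/mol too low.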